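Start with what the two paths cannot differ in: the bonds. Both paths begin from a six-membered ring holding two neighbouring nitrogens joined by a double bond, with a chlorophenyl group on one ring carbon. With its atoms numbered, the starting structure of the E-alkene path is `Clc1cccc([C@H:6]2[CH:7]=[CH:5][CH2:2][N:8]=[N:9]2)c1`, and that of the Z-alkene path is `Clc1cccc([C@@H:6]2[CH:7]=[CH:5][CH2:2][N:8]=[N:9]2)c1`. The two drawings differ in the handedness at C6 and in nothing else. They are mirror images, and either enantiomer can take either path.

What has to happen can be read straight off these drawings. C6-N9 and C2-N8 break, N8-N9 rises to a triple bond, and the two nitrogens leave as dinitrogen, `N#N`. In the carbon chain left behind, C6-C7 rises to a double bond, C5-C2 rises to a double bond, and C7-C5 drops to a single bond. Written out for the E-alkene path, the change is `Clc1cccc([C@H:6]2[CH:7]=[CH:5][CH2:2][N:8]=[N:9]2)c1>>Clc1cccc(/[CH:6]=[CH:7]/[CH:5]=[CH2:2])c1.[N:8]#[N:9]`.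

The list of bonds, then, gives no fork at all. The fork lies in the name of the product. The E-alkene path ends in `[CH2:2]=[CH:5]/[CH:7]=[CH:6]/c1cccc(Cl)c1` and the Z-alkene path in `[CH2:2]=[CH:5]/[CH:7]=[CH:6]\c1cccc(Cl)c1`, and these two differ in the arrangement about the new double bond C6-C7.

A careful reader needs definitions before any claim about these paths. Throughout, by bond order is meant the Wiberg bond order in the IAO basis, at B3LYP-D3(BJ)/def2-SVP. Three things then have to be known, and none of them can be read from a drawing. How long are the two breaking bonds at each transition state? Where on the road from ring to products does each transition state stand? How high is each barrier, counted from the starting ring?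

Take the lengths, path by path. Are the two breaking bonds stretched equally on the E-alkene path? In the optimised structure, C6-N9 at the E-alkene transition state, 1.91 Å, is longer than C2-N8, 1.69 Å. The Z-alkene path has its own pair of distances: C6-N9 at the Z-alkene transition state, 1.97 Å, is longer than C2-N8, 1.71 Å.

Distances alone leave the position on the road open. How close to the starting ring do these two structures stand? In the calculation, the transition state is early in both paths.

Now for the heights, and energies need a stated convention. The level is ωB97M-V/def2-TZVP//B3LYP-D3(BJ)/def2-SVP in the gas phase and the energies are given in electronic energy, unless something else is named; a barrier is counted from the reactant at its lowest located minimum. With that zero fixed, the two barriers can be set side by side: from the E-alkene path to the Z-alkene path the barrier in electronic energy above the reactant at its lowest located minimum at ωB97M-V/def2-TZVP//B3LYP-D3(BJ)/def2-SVP in the gas phase goes up by 3.8 kcal/mol, from 9.4 kcal/mol to 13.2 kcal/mol. What does that gap mean for the fork set out at the start? The E-alkene path is favoured over the Z-alkene path, of the paths computed.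

A verdict invites the next question: where do the two transition states resemble each other, and where do they part? The two paths are about the same in the C2-N8 distance, the share of its change in bond order that C6-N9 has made and the share of its change in bond order that C2-N8 has made, all at the transition state. One distance remains to be compared across the fork. Set side by side, C6-N9 at the Z-alkene transition state, 1.97 Å, is longer than that bond at the E-alkene transition state, 1.91 Å.

What of the far side of the reaction, the two products with their dinitrogen? The reaction energy in electronic energy between the separate, relaxed molecules of the two sides at ωB97M-V/def2-TZVP//B3LYP-D3(BJ)/def2-SVP in the gas phase on the Z-alkene path, -38.5 kcal/mol, is higher than that on the E-alkene path, -40.8 kcal/mol.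

One check is left: how far does the gap hang on the method behind the energies? A second pair of barriers exists for the same structures. The barrier in electronic energy above the reactant at its lowest located minimum at B3LYP-D3(BJ)/def2-SVP in the gas phase on the Z-alkene path, 8.6 kcal/mol, is higher than that on the E-alkene path, 6.2 kcal/mol.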